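Read the bonds to be made and broken straight off the drawing: `C[CH:3]=[C:4]=O.CCC(C)=[C:7]=[O:6]>>CC/C(C)=[C:7]1/[C@@H:3](C)[C:4](=O)[O:6]1`. C3-C7 forms, and C4-O6 forms. C3-C4 drops to a single bond, and C7-O6 drops to a single bond. That makes four bonds changing, and no bond breaks outright.

What are you looking at on the left? You have two ketenes, each a chain of two carbons and an oxygen joined by double bonds. In one ketene, C3 carries a methyl group and a hydrogen, and C4 is the central carbon, double-bonded to C3 and to an unlabelled oxygen. In the other, C7 is the central carbon, double-bonded to O6 and to a carbon that carries an ethyl group and a methyl group.

Which atoms meet? C3, the end carbon of one ketene, meets C7, the central carbon of the other. C4, the central carbon of the one, meets O6, the oxygen of the other. Notice what each partner offers: one ketene reacts at its carbon-carbon double bond, C3-C4, and the other at its carbon-oxygen double bond, C7-O6. Both new bonds belong to this one step.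

What do you have at the end? The product as drawn has a four-membered ring. Walk round it: C3, C4, O6, C7, and back to C3. C4 keeps its unlabelled oxygen as a carbonyl group, so the ring is a lactone, with O6 as its ring oxygen. C7 keeps its double bond to the carbon with the ethyl and methyl groups, and that double bond stands outside the ring. C3 has become a stereocentre, with a methyl group, a hydrogen, C4 and C7 around it.

How high is the pass to this product?

Energies are electronic, at B3LYP-D3(BJ)/def2-SVP; the barrier is counted from the complex of the two partners; each number in a solvent rests on single points at the gas-phase geometries and is set against the gas phase; 0.5 kcal/mol or less counts as about the same. The calculation gives a barrier of 22.8 kcal/mol in the gas phase. In the conductor-like model acetonitrile lowers the barrier by 6.2 kcal/mol and toluene lowers it by 3.1 kcal/mol. In SMD acetonitrile lowers the barrier by 5.8 kcal/mol and toluene lowers it by 2.5 kcal/mol. Between the conductor-like model and SMD the barrier differs most for toluene: by 0.6 kcal/mol, SMD's being the higher. By charge is meant the IAO charge. The labelled atoms as drawn are C3 and C4, the two carbons of the ketene with the one methyl group, and C7 and O6, the central carbon and the oxygen of the ketene with the ethyl and methyl groups; at them C3-C7 forms, C4-O6 forms, C3-C4 drops to a single bond and C7-O6 drops to a single bond. The labelled atoms bear about as much charge, whatever its sign, at the transition state as at the reactant end of the path. In every 100 steps computed alike whose labelled atoms bear about as much charge, signs aside, at the transition state, acetonitrile in the conductor-like model lowers the barrier in 54, raises it in 13 and leaves it about the same in 33: this step belongs to the 54 with the lower barrier; in SMD acetonitrile lowers this step's barrier.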